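Look at the reactant with me before anything else: `N#[C:5][O:1][C:9](O)=[CH2:4]`. What sits on the reacting atoms? C9 carries a hydroxyl group, a double bond to the methylene carbon C4, and the oxygen O1. O1 in turn carries the cyano carbon C5, and C5 is triply bonded to a terminal nitrogen, which the other labelling of the same molecule, `O[C:9]([O:1][C:5]#[N:7])=[CH2:4]`, calls N7.

Which bonds must change? In both channels O1-C5 breaks, C9-O1 rises to a double bond, and C9-C4 drops to a single bond, so the product carries a carboxylic acid group either way. The fork lies at the methylene carbon. In channel 2, C4-C5 forms, the reacting atoms make a ring of four atoms at the saddle point, and the product is `N#[C:5][CH2:4][C:9](=[O:1])O`. In channel 1, C4-N7 forms, the ring has five atoms, and the product is `[C-]#[N+]CC(=O)O`, with its formal charges on nitrogen and carbon.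

What would you guess from the drawings alone? The forecaster reasoned that the four-atom ring would compress the angle at the cyano carbon and give poor overlap between the two changing bonds. The forecaster argued that the five-atom ring would let the linear unit bend gently, and that the lone pair on the terminal nitrogen should help. The forecaster thought that the nitrile would be the stabler product, but it reasoned that the barrier should go with the saddle point. The forecaster expected that channel 1 would have the lower barrier by a clear margin.

Now you need energies, and a convention for them: barriers are counted from the reactant as the data set optimised it on its own; unless something else is named they are given in electronic energy, in the gas phase, at B3LYP-D3/TZVP. The energies are the RGD1 data set's own, at B3LYP-D3/TZVP; the set assigned each saddle point to its reaction with a trained classifier and reports no path followed from any of them at a DFT level; bond orders and charges are ours, at B3LYP-D3(BJ)/def2-SVP on the data set's geometries.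

How do the two hills compare? On which barrier stands where: the blind forecast that channel 1 would have the lower barrier does not hold: the barrier in electronic energy at B3LYP-D3/TZVP in the gas phase (above the reactant as the data set optimised it on its own) on channel 1, 56.3 kcal/mol, is higher than that on channel 2, 48.0 kcal/mol. The calculation gives the gap directly: the barrier in electronic energy at B3LYP-D3/TZVP in the gas phase (above the reactant as the data set optimised it on its own) of channel 2 lies 8.3 kcal/mol below that of channel 1. On the size of that gap: the blind forecast of 8.0 kcal/mol for the gap by which channel 1 would lie below the other, both barriers taken in electronic energy at B3LYP-D3/TZVP in the gas phase (above the reactant as the data set optimised it on its own), came out 16.3 kcal/mol too large. As for the verdict of the calculation, channel 2 is favoured over channel 1, of the channels that the data set holds from this reactant. And the product sides? There the calculation finds that the reaction energy in electronic energy at B3LYP-D3/TZVP in the gas phase (between the molecules of the two sides, each as the data set optimised it on its own) on channel 1, -23.2 kcal/mol, is higher than that on channel 2, -45.6 kcal/mol.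

Next, set the two saddle points side by side. You will want to know what a bond order means here: the bond orders are of Wiberg's kind, in the IAO basis, at B3LYP-D3(BJ)/def2-SVP on the data set's geometries. Take channel 2: C4-C5 has made 46% of its change in bond order at the transition state of channel 2, and O1-C5 has made 34% of its change in bond order. By the calculation, the transition state of channel 2 is central. Turn to channel 1: C4-N7 has made 52% of its change in bond order at the transition state of channel 1, and O1-C5 has made 17% of its change in bond order. On these two bonds, at the transition state of channel 1, O1-C5 is less advanced than C4-N7, and the transition state of channel 1 is early. How evenly do the bonds share the change in each case? The calculation finds that the synchronicity at the transition state of channel 2, 0.86, is larger than that at the transition state of channel 1, 0.49.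

One bond is common to both channels, the one between the oxygen and the cyano carbon. How does its share of change at the transition state go with the barrier?

In this pair the lower barrier in electronic energy at B3LYP-D3/TZVP in the gas phase goes with the larger share of its change in bond order that O1-C5 has made at the transition state.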